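`CC(=O)OC[C:1]#[N+:3][N-:9][C:6](c1ccccc1)=[O:5]`

Which bonds have to be made and broken among C1, N3, N9, C6 and O5 in `CC(=O)OC[C:1]#[N+:3][N-:9][C:6](c1ccccc1)=[O:5]>>CC(=O)OC[c:1]1[n:3][n:9][c:6](-c2ccccc2)[o:5]1`?

As drawn, from left to right, this step is a ring closure of an N-acyl nitrile imine to a 1,3,4-oxadiazole.

What is the molecule on the left? It is an open-chain nitrile imine. C1 is joined to N3 by a triple bond, N3 bears a formal positive charge, and its neighbour N9 bears a formal negative charge. N9 is bonded to C6, the carbonyl carbon of a benzoyl group, and O5 is the oxygen of that carbonyl.

What is the molecule on the right? It is a neutral oxadiazole, with a five-membered ring of two carbons, two nitrogens and one oxygen. Its ring atoms run in the order C1, N3, N9, C6, O5, and neither formal charge appears in the drawing. Both sides have the same atoms, which makes the two molecules isomers.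

Which bond is new, and which is gone? C1-O5 is the new bond, and it closes the ring. No atom leaves its partner, and no bond is lost outright.

What becomes of the multiple bonds? Written with alternating ring bonds, the oxadiazole has C1-N3 as a double bond where the reactant has a triple bond. C6-O5 drops to a single bond. N9-C6 rises to a double bond.

What sits at the two carbons of the ring? C1 carries a methylene group, and that methylene is bound through oxygen to an acetyl group, as an acetate ester. C6 carries a phenyl group.

By reaction energy is meant the difference between the reactant and the product, each at its lowest located minimum; the geometries come from B3LYP-D3(BJ)/def2-SVP and stay the same at both levels; all energies are electronic energies in the gas phase.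

At B3LYP/def2-SVP this step's reaction energy is -32.8 kcal/mol; at B3LYP-D3(BJ)/def2-SVP it is -33.6 kcal/mol; the shift is -0.8 kcal/mol.

Over 134 counted steps of this class, the median shift is -0.9 kcal/mol and eight of ten fall between -1.0 kcal/mol and -0.5 kcal/mol; among those counted, this step lies inside that span.

For a further step in this class, its reaction energy at B3LYP/def2-SVP less 0.9 kcal/mol stands for the one at B3LYP-D3(BJ)/def2-SVP, with a margin of 0.4 kcal/mol, that span's farthest reach from its median; the margin is on the shift between the two levels alone, not on how accurate either level is.

This step by the rule: -32.8 kcal/mol less 0.9 kcal/mol comes to -33.7 kcal/mol, against -33.6 kcal/mol at B3LYP-D3(BJ)/def2-SVP; the difference, 0.1 kcal/mol, is inside the margin. B3LYP-D3(BJ)/def2-SVP puts this step's reaction energy too high: on the same geometries ωB97M-V/def2-TZVP gives -41.9 kcal/mol.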